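The propanoyl member: `CCC(=O)[C:1]1=[CH:3][CH2:8][C:7](=[O:2])[C@@H:4]1C>>CCC(=O)/[C:1]([CH:3]=[CH2:8])=[CH:4]\C.[C-:7]#[O+:2]`

The methyl member: `C[C:1]1=[CH:3][CH2:8][C:7](=[O:2])[C@H:4]1C>>C/[C:1]([CH:3]=[CH2:8])=[CH:4]\C.[C-:7]#[O+:2]`

Taken from left to right as drawn, the one reaction is a cheletropic loss of carbon monoxide from a cyclic ketone to a diene and so is the other.

The propanoyl member and the methyl member share one ring on the left-hand side: a five-membered cyclic ketone built from C1, C3, C8, C7 and C4, with O2 as the carbonyl oxygen on C7, a double bond between C1 and C3, and a methyl group on C4. The right-hand side of each member holds two molecules: carbon monoxide, made up of C7 and O2, and an open-chain diene with the carbon chain C8, C3, C1, C4. The bonds C8-C7 and C4-C7 are gone, and the ring is open. No bond on the right-hand side joins two atoms that stand unbonded on the left-hand side. C8-C3 rises to a double bond, and so does C1-C4. C3-C1 drops to a single bond, and C7-O2 rises to a triple bond. The one group that is changed stands on C1: a propanoyl group in the propanoyl member, a methyl group in the methyl member. On each side it therefore sits on an atom whose bonds change. On the left-hand side, C1 is a ring carbon next to C4, and C4 is bonded to C7. On the right-hand side, C1 is an inner carbon of the diene.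

The four reaction energies are computed at B3LYP-D3(BJ)/def2-SVP for the gas phase; a reaction energy is, for both members, the difference between the separate, relaxed molecules of the two sides, left-hand side subtracted from right-hand side; the structures of reactants and products were optimised once, at B3LYP-D3(BJ)/def2-SVP, and their harmonic frequencies come from that level too; lower means more negative or less positive, and a lower member is named only where the two differ by more than 1.0 kcal/mol; in the zero-point-corrected energy each molecule's electronic energy is raised by the zero-point energy of its harmonic vibrations.

For the reaction energy in electronic energy the calculation returns 33.8 kcal/mol for the propanoyl member and 29.4 kcal/mol for the methyl member; the two differ by 4.4 kcal/mol, with the methyl member the lower.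

The propanoyl member has a reaction energy of 29.4 kcal/mol in the zero-point-corrected energy, the methyl member one of 25.3 kcal/mol: the methyl member is lower in reaction energy by 4.1 kcal/mol.

The difference, the methyl member's reaction energy less the propanoyl member's, is itself a reaction energy: that of a formal exchange, the methyl member's reaction run forwards and the propanoyl member's run backwards.

As the kind of energy changes, the propanoyl member's reaction energy shifts by -4.4 kcal/mol, the methyl member's by -4.1 kcal/mol; with its sign, the difference is -4.4 kcal/mol before and -4.1 kcal/mol after the change, 0.3 kcal/mol apart.

From 264 reactions of this class 320 pairs were formed and counted: 0.1 kcal/mol is the median size of a difference's change, 4.1 kcal/mol that of a reaction energy's shift; in eight pairs out of ten the change is 0.3 kcal/mol or less; a lower member can be named in electronic energy in 192 pairs: in the zero-point-corrected energy the same member is lower in 178, the other in none, and the call is too close in 14; this pair is part of that count.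

On a further pair from this class, the difference in electronic energy serves as the estimate in the zero-point-corrected energy, to within 0.3 kcal/mol eight times out of ten; in 178 of the 192 ranked pairs the lower member stays the same; single reaction energies are shifted at least twice as much, 4.1 kcal/mol against 0.1 kcal/mol in the median; whether the harmonic treatment is right in itself, these counts do not say.

For this pair the rule is off by 0.3 kcal/mol, a miss within the 0.3 kcal/mol that covers eight pairs in ten; the methyl member stays the lower member, in electronic energy and in the zero-point-corrected energy.

How often such an estimate holds was counted on some computed cases of the class; for further cases it may hold less often.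

On the same geometries the more reliable ωB97M-V/def2-TZVP gives electronic reaction energies of +28.9 kcal/mol for the propanoyl member and +25.2 kcal/mol for the methyl member.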